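`COC(=O)[CH:8]=[N+:2]=[N-:7].C/[N:9]=[CH:6]/CC(F)(F)F`

The ring in which the bonds change holds five reacting atoms at the saddle point, C8, N2, N7, N9 and C6, and the reaction as drawn shows where each of them starts: `COC(=O)[CH:8]=[N+:2]=[N-:7].C/[N:9]=[CH:6]/CC(F)(F)F>>COC(=O)[C@H:8]1[N:2]=[N:7][N:9](C)[C@@H:6]1CC(F)(F)F`. As drawn, from left to right, this step is a 1,3-dipolar cycloaddition of a diazo compound to an imine.

In the diazo compound, C8 carries a hydrogen and the ester group and is bonded to N2, and N2 is bonded to the terminal N7. N2 bears the formal positive charge and N7 the formal negative charge. In the imine, N9 bears a methyl group and is double-bonded to C6, and C6 carries a hydrogen and a methylene that holds the trifluoromethyl group. What has to be known before any barrier means anything? Which atoms meet. The drawn product answers that: C8-C6 is a new bond, and N7-N9 is a new bond. C8-N2 drops to a single bond. C6-N9 drops to a single bond. The methyl group stays on N9, and the ester group stays on C8.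

And which structures are being priced? The saddle point and the minima on both sides were optimised at B3LYP-D3(BJ)/def2-SVP in gas phase, and each of the other levels is a single point on those structures. The saddle point is s-trans: the oxygen of the non-reacting carbonyl group on C8 lies on the side of its bond to C8 away from the double bond C8-N2.

That leaves three things open. How high is the barrier at the level of the geometry? What does each single point give for it? And in which direction, and by how much, does each of those numbers differ from the geometry's own?

Barriers are counted from the separated molecules; unless something else is named they are given in electronic energy, in the gas phase, at B3LYP-D3(BJ)/def2-SVP. The geometry's own level puts the saddle point at a barrier of 19.8 kcal/mol in electronic energy above the separated molecules at B3LYP-D3(BJ)/def2-SVP in the gas phase. Now take the other levels by name, one functional after another, with the other basis set last. The first single point yields a barrier of 28.1 kcal/mol in electronic energy above the separated molecules at B3LYP/def2-SVP//B3LYP-D3(BJ)/def2-SVP in the gas phase. The second yields a barrier of 22.2 kcal/mol in electronic energy above the separated molecules at ωB97X-D/def2-SVP//B3LYP-D3(BJ)/def2-SVP in the gas phase. The third yields a barrier of 23.4 kcal/mol in electronic energy above the separated molecules at ωB97M-V/def2-TZVP//B3LYP-D3(BJ)/def2-SVP in the gas phase.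

The two ends of the step deserve the same check. The geometry's own level has a reaction energy of -21.5 kcal/mol in electronic energy between the separate, relaxed molecules of the two sides at B3LYP-D3(BJ)/def2-SVP in the gas phase. The first single point has a reaction energy of -13.7 kcal/mol in electronic energy between the separate, relaxed molecules of the two sides at B3LYP/def2-SVP//B3LYP-D3(BJ)/def2-SVP in the gas phase. The second has a reaction energy of -28.4 kcal/mol in electronic energy between the separate, relaxed molecules of the two sides at ωB97X-D/def2-SVP//B3LYP-D3(BJ)/def2-SVP in the gas phase. The third has a reaction energy of -23.2 kcal/mol in electronic energy between the separate, relaxed molecules of the two sides at ωB97M-V/def2-TZVP//B3LYP-D3(BJ)/def2-SVP in the gas phase.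

Back to the saddle point, and to the last open question, in the same order of levels. For the first single point, in electronic energy in the gas phase, the change from B3LYP-D3(BJ)/def2-SVP to B3LYP/def2-SVP//B3LYP-D3(BJ)/def2-SVP raises the barrier, counted from the separated molecules, by 8.3 kcal/mol. For the second, in electronic energy in the gas phase, the change from B3LYP-D3(BJ)/def2-SVP to ωB97X-D/def2-SVP//B3LYP-D3(BJ)/def2-SVP raises the barrier, counted from the separated molecules, by 2.4 kcal/mol. For the third, in electronic energy in the gas phase, the change from B3LYP-D3(BJ)/def2-SVP to ωB97M-V/def2-TZVP//B3LYP-D3(BJ)/def2-SVP raises the barrier, counted from the separated molecules, by 3.6 kcal/mol.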